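`C1CO[B:8]([CH2:7][C:1]#[CH:9])O1.COC(OC)[CH:5]=[O:2]`

One reactant is a five-membered ring of two oxygens, two carbons and a boron atom. That boron atom, B8, also carries the methylene carbon C7, and C7 is bonded to C1 of a triple bond whose terminal carbon is C9. The other reactant is an aldehyde: C5 is double-bonded to O2 and carries one hydrogen and a carbon with two methoxy groups. The reaction is written `C1CO[B:8]([CH2:7][C:1]#[CH:9])O1.COC(OC)[CH:5]=[O:2]>>COC(OC)[C@H:5]([CH:9]=[C:1]=[CH2:7])[O:2][B:8]1OCCO1`. As drawn, from left to right, this step is a propargylboration of an aldehyde, in which the far end of the triple bond takes the carbonyl carbon over a ring of six. Three bonds are drawn to change: C9-C5 forms, B8-O2 forms and C7-B8 breaks. In the same drawing O2-C5 drops to a single bond and C1-C7 rises to a double bond. C9, C1 and C7 make up two double bonds in the product. Boron ends up on O2 with its ring of oxygens and carbons unchanged, and the carbon with the two methoxy groups stands untouched on C5. The drawing leaves open what happens along the path.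

For the energies that come, unless the sentence names something else, read every energy as electronic energy at B3LYP-D3(BJ)/def2-SVP in the gas phase and every barrier as measured from the complex of the two partners. For the bonds, bond orders are Wiberg bond orders in the IAO basis. The bonds to read along the path are B8-O2, C9-C5 and C7-B8. 1% into the stretch of the path in which the bonds change, the electronic energy at B3LYP-D3(BJ)/def2-SVP in the gas phase stands at 2.6 kcal/mol above the complex of the two partners; C9-C5 is 2.97 Å long (bond order 0.02), B8-O2 is 2.22 Å long (0.16), C7-B8 is 1.59 Å long (0.92).

Where does the transition state lie? The transition state lies at 56% of the stretch of the path in which the bonds change. At that place on the path, B8, C5 and C9 are the atoms to look at: 56% into the stretch of the path in which the bonds change, the electronic energy at B3LYP-D3(BJ)/def2-SVP in the gas phase stands at 8.1 kcal/mol above the complex of the two partners; C9-C5 is 2.24 Å long (bond order 0.27), B8-O2 is 1.56 Å long (0.67), C7-B8 is 1.72 Å long (0.70). How high does this saddle point stand? The calculation gives a barrier of 8.1 kcal/mol in electronic energy above the complex of the two partners at B3LYP-D3(BJ)/def2-SVP in the gas phase. Next to it stands a barrier of 10.2 kcal/mol in electronic energy above the complex of the two partners at ωB97M-V/def2-TZVP//B3LYP-D3(BJ)/def2-SVP in the gas phase.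

Which of the two new bonds, C9-C5 or B8-O2, has come further? At the transition state, C9-C5 is less advanced than B8-O2. How far have the three drawn bonds come on average, and is that early or late? At the transition state the three forming and breaking bonds stand, on average, at 37% of their change in bond order; under 40% counts as early and over 60% as late, so it is early; the per cent of the stretch measures something else, the place on the way. Do B8-O2 and C7-B8 change together or one after the other? Along the path B8-O2 changes before C7-B8. The two bonds also have their own midpoints on the path. B8-O2 reaches half of its change at 44% of the stretch of the path in which the bonds change, and C7-B8 reaches half of its change at 70% of that stretch. Along the path the bonds change in one stage.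

From the point at 56% of the stretch of the path in which the bonds change, the energy has 49.7 kcal/mol yet to fall to the minimum at the product end of the path. The step has a -41.6 kcal/mol reaction energy in electronic energy between the minima at the two ends of the path at B3LYP-D3(BJ)/def2-SVP in the gas phase.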